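Two bonds have to be made and two broken in `CCC[CH2:6][OH:3].FC(F)(F)[C:5](c1ccco1)=[O:1]>>CCC[CH:6]=[O:3].FC(F)(F)[C@H:5](c1ccco1)[OH:1]`: H6-C5 and H3-O1 form, while H6-C6 and O3-H3 break. Where do the two hydrogens go? H6 leaves C6 and ends on C5, and H3 leaves O3 and ends on O1. What becomes of the two carbon-oxygen bonds? C6-O3 rises to a double bond, and C5-O1 drops to a single bond. Look at the neighbours of C5: it carries the furan ring and the trifluoromethyl group on both sides of the arrow. The step drawn here, read from left to right, is an uncatalysed transfer of two hydrogens from an alcohol to a carbonyl group.

The saddle point and the minima on both sides were optimised at B3LYP-D3(BJ)/def2-SVP in the gas phase. Every other level you meet here is a single point on those geometries. Two questions are open for you. How high is the barrier at each level? And what does the reaction energy come to?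

One convention for the energies: energies are given in electronic energy at B3LYP-D3(BJ)/def2-SVP in the gas phase and a barrier is counted from the separated molecules, unless something else is named. Start with the calculation that produced the geometries, which has a barrier of 16.6 kcal/mol at B3LYP-D3(BJ)/def2-SVP in the gas phase, in electronic energy, above the separated molecules. Now keep the basis set and take away the dispersion term: what do you get? The calculation gives a barrier of 24.6 kcal/mol at B3LYP/def2-SVP//B3LYP-D3(BJ)/def2-SVP in the gas phase, in electronic energy, above the separated molecules. And with another functional and another basis set in one move? The saddle point comes out with a barrier of 23.7 kcal/mol at ωB97X-D/6-311+G(d,p)//B3LYP-D3(BJ)/def2-SVP in the gas phase, in electronic energy, above the separated molecules.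

Now the second question, with the levels in the same order. The geometry's own level comes out with a reaction energy of -1.7 kcal/mol at B3LYP-D3(BJ)/def2-SVP in the gas phase, in electronic energy, between the separate, relaxed molecules of the two sides. Next stands a reaction energy of -1.3 kcal/mol at B3LYP/def2-SVP//B3LYP-D3(BJ)/def2-SVP in the gas phase, in electronic energy, between the separate, relaxed molecules of the two sides. Last in the row comes a reaction energy of -3.5 kcal/mol at ωB97X-D/6-311+G(d,p)//B3LYP-D3(BJ)/def2-SVP in the gas phase, in electronic energy, between the separate, relaxed molecules of the two sides.

What are the shifts in the barrier against the geometry's own level? At B3LYP-D3(BJ)/def2-SVP, in electronic energy, the D3(BJ) dispersion term lowers the barrier, counted from the separated molecules, by 8.0 kcal/mol. And for the last level in the row, in electronic energy in the gas phase, the change from B3LYP-D3(BJ)/def2-SVP to ωB97X-D/6-311+G(d,p)//B3LYP-D3(BJ)/def2-SVP raises the barrier, counted from the separated molecules, by 7.1 kcal/mol.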